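`[N-:4]=[N+:3]=[O:2].C[Si](C)(C)O[CH:7]=[CH2:1]`

A trimethylsilyloxy group sits on C7 of the alkene `C[Si](C)(C)O[CH:7]=[CH2:1]`, attached through its oxygen, and C1, the other alkene carbon, is a methylene end. In nitrous oxide, `[N-:4]=[N+:3]=[O:2]`, the chain runs N4, N3, O2, with a formal negative charge on N4 and a formal positive charge on N3. The step as drawn is `[N-:4]=[N+:3]=[O:2].C[Si](C)(C)O[CH:7]=[CH2:1]>>C[Si](C)(C)O[C@@H:7]1[N:4]=[N:3][O:2][CH2:1]1`. The step drawn here, read from left to right, is a 1,3-dipolar cycloaddition of nitrous oxide to an alkene.

The product, `C[Si](C)(C)O[C@@H:7]1[N:4]=[N:3][O:2][CH2:1]1`, is a single molecule that holds every atom of both reactants. Two bonds are new in it: O2-C1 joins the oxygen end of nitrous oxide to the methylene end of the alkene, and N4-C7 joins the terminal nitrogen to the carbon that bears the silyloxy group. The C1-C7 bond drops to a single bond, and the O2-N3 bond drops to a single bond as well. The new ring has five members, two carbons, two nitrogens and one oxygen, and the product carries no formal charges. C7 is a stereocentre in the product, and the drawing gives it one configuration.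

Energies, geometries and harmonic frequencies alike come from B3LYP-D3(BJ)/def2-SVP, gas phase; for both reaction energies the reactant side's energy is taken off the product side's: a difference between the separate, relaxed molecules of the two sides; the class is one in which two molecules become one. This step's reaction energy: -6.9 kcal/mol in electronic energy, -3.5 kcal/mol with zero-point energy; the correction is +3.4 kcal/mol. The correction is a change in zero-point energy, the energy that every vibration keeps even at absolute zero: where two molecules join, part of their translation and rotation turns into new vibrations, which add to the product side's zero-point energy. Across all classes, over 22,029 computed steps in which two molecules become one (none larger than 28 non-hydrogen atoms), around a median of +4.5 kcal/mol, four in five of the corrections lie from +3.4 kcal/mol to +5.6 kcal/mol; a step of an unknown class can go by this: add 4.5 kcal/mol to its electronic reaction energy, give or take 1.1 kcal/mol. That margin comes from the classes counted, most of them cycloadditions, and holds less often outside them. The 152 steps counted for this class have their median correction at +3.0 kcal/mol, and four in five of the corrections lie between +2.5 kcal/mol and +3.4 kcal/mol; this step's own correction lies at the upper end of that range. The reaction energy with zero-point energy of a further step of this class is estimated by its electronic reaction energy plus 3.0 kcal/mol, the margin being 0.5 kcal/mol, as far as that range reaches from the median; such a margin covers the correction alone and says nothing of how accurate either reaction energy is. On this step, by the count of molecules alone, -6.9 kcal/mol plus 4.5 kcal/mol gives -2.4 kcal/mol, 1.1 kcal/mol from the computed -3.5 kcal/mol: inside the count's margin of 1.1 kcal/mol. Worked with the class's median, -6.9 kcal/mol plus 3.0 kcal/mol comes to -3.9 kcal/mol, 0.4 kcal/mol from the computed -3.5 kcal/mol, inside the class's margin of 0.5 kcal/mol; the nearer estimate is the class's.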